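The question is how high the barrier is on each of the two paths by which a six-membered cyclic azo ring loses dinitrogen to give an aryl-substituted diene, and what the transition states of those paths show.

The ring of `CC(=O)c1ccc([C@@H:6]2[CH:5]=[CH:2][CH2:8][N:1]=[N:3]2)cc1` holds C6, C5, C2, C8, N1 and N3. C6 is a saturated carbon that carries one hydrogen and a para-acetylphenyl group, and it is bonded to N3 of the azo unit. Its other ring neighbour is C5, one end of the C5-C2 double bond. C8 is a methylene group bonded to C2 and N1, and it carries no substituent. The acetyl group stands on the para position of the aryl ring, remote from the reacting atoms. The Z-alkene path is drawn from `CC(=O)c1ccc([C@H:6]2[CH:5]=[CH:2][CH2:8][N:1]=[N:3]2)cc1`, the mirror image of that ring, with the opposite sense at C6, but either enantiomer can take either path.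

Both paths change the same bonds in the same step. C6-N3 and C8-N1 break, C6-C5 and C2-C8 each rise to a double bond, C5-C2 drops to a single bond, and N1-N3 rises to a triple bond. The fork lies in the diene. The E-alkene path ends at `[CH2:8]=[CH:2]/[CH:5]=[CH:6]/c1ccc(C(C)=O)cc1`, with the aryl group and C2 on opposite sides of the C6-C5 double bond. The Z-alkene path ends at `C=C/C=C\c1ccc(C(C)=O)cc1`, with the two on one side of that bond.

From the structures alone, the forecaster reasoned that the aryl group on C6 could turn one of two ways as the ring opens. It reasoned that outward rotation would deliver the E-alkene and inward rotation the Z-alkene. The forecaster thought that the inward aryl ring would be pressed against C8 and, mistakenly, against the hydrogen on C2, which points away from the aryl group as the azo ring opens. It expected this contact to develop already at the transition state, because C6 should be flattening there. The outward aryl ring should meet no such contact, and it should conjugate freely with the developing double bond. The forecaster expected that the E-alkene path would have the lower barrier by a clear gap, set by the penalty of the inward aryl group on the Z-alkene path.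

Unless something else is named, an energy here is an electronic energy at ωB97M-V/def2-TZVP on geometries from B3LYP-D3(BJ)/def2-SVP in the gas phase, and a barrier is counted from the reactant at its lowest located minimum. Concerning the two barriers, the blind forecast that the E-alkene path would have the lower barrier holds: the barrier in electronic energy above the reactant at its lowest located minimum at ωB97M-V/def2-TZVP//B3LYP-D3(BJ)/def2-SVP in the gas phase on the E-alkene path, 9.3 kcal/mol, is lower than that on the Z-alkene path, 13.1 kcal/mol. The E-alkene path is favoured over the Z-alkene path, of the paths computed. In the calculation, the barrier in electronic energy above the reactant at its lowest located minimum at ωB97M-V/def2-TZVP//B3LYP-D3(BJ)/def2-SVP in the gas phase of the E-alkene path lies 3.8 kcal/mol below that of the Z-alkene path. The blind forecast of 4.0 kcal/mol for the gap by which the E-alkene path would lie below the other, both barriers taken in electronic energy above the reactant at its lowest located minimum at ωB97M-V/def2-TZVP//B3LYP-D3(BJ)/def2-SVP in the gas phase, came out 0.2 kcal/mol too large, which counts as a hit.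

The next question is where on each path the saddle point stands. For the progress of the changing bonds, bond orders are Wiberg bond orders in the IAO basis, at B3LYP-D3(BJ)/def2-SVP. The transition state is early in both paths. For the breaking bonds C6-N3 and C8-N1, the two paths are about the same in the mean share of their change in bond order that the two breaking bonds have made, the share of its change in bond order that C6-N3 has made, the share of its change in bond order that C8-N1 has made and the synchronicity, all at the transition state.

The two product sides come next, each diene beside dinitrogen. The reaction energy in electronic energy between the separate, relaxed molecules of the two sides at ωB97M-V/def2-TZVP//B3LYP-D3(BJ)/def2-SVP in the gas phase on the Z-alkene path, -38.6 kcal/mol, is higher than that on the E-alkene path, -41.1 kcal/mol. One pair of barriers remains. The barrier in electronic energy above the reactant at its lowest located minimum at B3LYP-D3(BJ)/def2-SVP in the gas phase on the E-alkene path, 5.8 kcal/mol, is lower than that on the Z-alkene path, 8.3 kcal/mol.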